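`CC[N:8]=[N+:9]=[N-:5].CCCC[C:3]#[CH:1]>>CCCC[c:3]1[n:8](CC)[n:9][n:5][cH:1]1`

`CC[N:8]=[N+:9]=[N-:5].COC(=O)CC[C:3]#[CH:1]>>CC[n:8]1[n:9][n:5][cH:1][c:3]1CCC(=O)OC`

Taken from left to right as drawn, the one reaction is a 1,3-dipolar cycloaddition of an azide to an alkyne and so is the other.

Common to the propyl member and the (methoxycarbonyl)methyl member is the left-hand partner ethyl azide, with its chain N8, N9, N5 and the ethyl group on N8; the second partner in each is a terminal alkyne, whose triple bond joins C1, the carbon that bears hydrogen, to C3. The right-hand side of each reaction is one molecule, built on a five-membered ring of C3, N8, N9, N5 and C1. Two bonds stand there that the left-hand side lacks: N8-C3 and N5-C1 are new bonds of the ring. No link between two atoms is broken. What is gone is the triple bond between C3 and C1, the two drawn double bonds of the azide chain, and the formal charges on N9 and N5.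

The one group that is changed is a propyl group in the propyl member and a (methoxycarbonyl)methyl group in the (methoxycarbonyl)methyl member. On the left-hand side it stands on a methylene carbon bonded to C3 of the alkyne; on the right-hand side it stands on that same methylene carbon, bonded to ring atom C3. On both sides this methylene carbon lies between the group and C3.

Two reaction energies within 1.0 kcal/mol of each other are too close to call; otherwise the more negative one is named as the lower; the reaction energies compared are electronic ones, from the single level B3LYP-D3(BJ)/def2-SVP; the same structures, those optimised in the gas phase, are used in both media; one definition serves both members: right-hand side less left-hand side, taken between the separate, relaxed molecules of the two sides.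

The reaction energies in the gas phase are -75.0 kcal/mol (the propyl member) and -77.2 kcal/mol (the (methoxycarbonyl)methyl member), so that the (methoxycarbonyl)methyl member lies 2.2 kcal/mol lower.

For the reaction energy in a conductor-like polarizable continuum model of toluene the calculation returns -76.2 kcal/mol for the propyl member and -77.8 kcal/mol for the (methoxycarbonyl)methyl member; the two differ by 1.6 kcal/mol, with the (methoxycarbonyl)methyl member the lower.

Subtracting the propyl member's reaction energy from the (methoxycarbonyl)methyl member's gives the energy of a formal exchange: the (methoxycarbonyl)methyl member's reaction forwards, the propyl member's backwards.

From the gas phase to the conductor-like model of toluene, -1.2 kcal/mol is the shift of the propyl member's reaction energy and -0.6 kcal/mol that of the (methoxycarbonyl)methyl member's; with its sign, the difference is -2.2 kcal/mol before and -1.6 kcal/mol after the change, 0.6 kcal/mol apart.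

For 420 pairs from 327 reactions of the class, by size, reaction energies shift by 0.6 kcal/mol in the median and differences change by 0.2 kcal/mol; eight in ten differences change by no more than 0.6 kcal/mol; 264 pairs can be ranked in the gas phase, and in the conductor-like model of toluene the ranking is unchanged in 237, reversed in none and lost, as too close, in 27; that count includes this pair.

On a further pair from this class, the difference in the gas phase serves as the estimate in the conductor-like model of toluene, to within 0.6 kcal/mol eight times out of ten; in 237 of the 264 ranked pairs the lower member stays the same; for a single reaction energy the median shift is 0.6 kcal/mol, two times the difference's 0.2 kcal/mol or more; agreement between the two settings is counted; the accuracy of the continuum model is a separate matter.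

In this pair the difference changes by 0.6 kcal/mol, within the rule's 0.6 kcal/mol; and the (methoxycarbonyl)methyl member keeps the lower reaction energy from the gas phase to the conductor-like model of toluene.

How often such an estimate holds was counted on some computed cases of the class; for further cases it may hold less often.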